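Let us put on the board what the forecaster could see, and what not. It had the drawn structures, the bonds that change, the level and the medium; it had no number from the calculation.

The reactant is `O=[C:3](O[CH2:9][CH:8]=O)[NH2:7]`. The carbamate carbon C3 carries the amino nitrogen N7 and an ester oxygen; that oxygen is joined to the methylene carbon C9, and C9 is joined to the aldehyde carbon C8. The products are `O=[C:3]1O[CH2:9]1` and `O=[CH:8][NH2:7]`. Reading one side against the other, C9-C3 forms and N7-C8 forms, while C9-C8 breaks and C3-N7 breaks. The oxygen between C3 and C9 stays where it is, so the new carbon-carbon bond closes a three-membered ring, and C8 leaves with N7 as the second product. At the saddle point the reacting atoms C3, N7, C8 and C9 form a ring of four atoms.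

Now the reasoning from the structures alone. The forecaster reasoned that an exchange of single bonds around four centres would be intrinsically very difficult, since the orbitals should overlap poorly in such an arrangement. It reasoned that neither carbonyl group could do much to ease this, and that the carbon-carbon bond to be broken would have no driving force of its own. The forecaster expected the small lactone ring to be costly and the lost carbamate bond to be only partly repaid by the new amide bond, so the step should cost energy overall. From there the forecaster concluded that the barrier should be very high and that the transition state should be late, with the forming bonds already rather short. Of the two forming bonds, the one from nitrogen was expected to be the shorter, since the forecaster thought that nitrogen would attack the aldehyde carbon most readily.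

We go to the optimised geometry, beginning with the carbon-carbon bond that closes the small ring. The saddle point has a C9-C3 distance of 1.80 Å at the transition state, on the way to a C9-C3 distance of 1.45 Å at the product end of the path. The blind forecast of 2.05 Å for C9-C3 at the transition state was 0.25 Å too long. The nitrogen-carbon contact comes next: the structure shows an N7-C8 distance of 1.55 Å, and the path finishes with an N7-C8 distance of 1.35 Å at the product end of the path. For this second distance, the blind forecast of 1.85 Å for N7-C8 at the transition state was 0.30 Å too long. The two breaking bonds complete the four-atom ring, with a C9-C8 distance of 2.29 Å and a C3-N7 distance of 1.56 Å. The vibrational analysis yields a single imaginary frequency of 463i cm-1.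

How far has each bond come? A word on definitions: bond orders are Wiberg bond orders in the IAO basis and charges are IAO charges, at B3LYP-D3(BJ)/def2-SVP. For the forming pair, C9-C3 stands at 42% of its change in bond order at the transition state, and N7-C8 stands at 61% of its change in bond order. For the breaking pair, C9-C8 stands at 71% of its change in bond order, and C3-N7 stands at 36% of its change in bond order. Over the whole ring, on average the four forming and breaking bonds stand at 53% of their change in bond order. As to where the saddle point lies, the blind forecast that the transition state would be late does not hold: the transition state is central.

That leaves the energies, and here we need our convention: the level is ωB97M-V/def2-TZVP//B3LYP-D3(BJ)/def2-SVP in the gas phase and the energies are given in electronic energy, unless something else is named; a barrier is counted from the minimum at the reactant end of the path. Between the two ends the calculation gives a 22.6 kcal/mol reaction energy in electronic energy between the minima at the two ends of the path at ωB97M-V/def2-TZVP//B3LYP-D3(BJ)/def2-SVP in the gas phase. For the climb we have three functionals on the same geometry. One gives a barrier of 78.1 kcal/mol in electronic energy above the minimum at the reactant end of the path at B3LYP-D3(BJ)/def2-SVP in the gas phase. A second gives a barrier of 77.7 kcal/mol in electronic energy above the minimum at the reactant end of the path at M06-2X/def2-TZVP//B3LYP-D3(BJ)/def2-SVP in the gas phase. The third yields a barrier of 78.4 kcal/mol in electronic energy above the minimum at the reactant end of the path at ωB97M-V/def2-TZVP//B3LYP-D3(BJ)/def2-SVP in the gas phase. On the height, then: the blind forecast of 78.0 kcal/mol for the barrier in electronic energy above the minimum at the reactant end of the path at ωB97M-V/def2-TZVP//B3LYP-D3(BJ)/def2-SVP in the gas phase was 0.4 kcal/mol too low, which counts as a hit.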